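Start with the sulfine `CCC/[C:3](C)=[S+:5]/[O-:7]`. C3 carries a propyl group and a methyl group and is joined by a double bond to S5, which bears a formal positive charge. S5 carries O7, which bears a formal negative charge. S5 and O7 have no other group on them, so the three atoms C3, S5 and O7 form a chain with the two alkyl groups at one end. The partner is the alkyne `c1csc([C:1]#[CH:8])c1`. C1 bears a thiophene ring, attached through the ring carbon next to the ring sulfur, and is joined by a triple bond to C8, which carries one hydrogen atom and nothing else.

Written out, the step is `CCC/[C:3](C)=[S+:5]/[O-:7].c1csc([C:1]#[CH:8])c1>>CCC[C@@:3]1(C)[S:5][O:7][CH:8]=[C:1]1c1cccs1`.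

As drawn, from left to right, this step is a 1,3-dipolar cycloaddition of a sulfine (a thiocarbonyl oxide) to an alkyne.

Two bonds form, C3-C1 and O7-C8. C3 therefore joins the alkyne carbon that bears the thiophene ring, and O7 joins the alkyne carbon that bears the hydrogen atom. The product has a five-membered ring made of C3, S5, O7, C8 and C1. C3-S5 drops to a single bond. C1-C8, triple in the alkyne, is a double bond in the ring, with the thiophene ring on C1 and the hydrogen atom on C8. C3 keeps its propyl and methyl groups and now carries four different groups. The product as drawn has no formal charges.

Energies and bond orders come next. Barriers are counted from the complex of the two partners; unless something else is named they are given in electronic energy, in the gas phase, at B3LYP-D3(BJ)/def2-SVP. Bond orders are Wiberg bond orders in the IAO basis.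

Where does the transition state lie? The transition state comes at 35% of the stretch of the path in which the bonds change. Judged by how far the bond changes have come, the transition state is early. Along the path the bonds change in one stage.

How high is that point? The calculation gives a 21.6 kcal/mol barrier in electronic energy above the complex of the two partners at B3LYP-D3(BJ)/def2-SVP in the gas phase. Beside it stands a 30.4 kcal/mol barrier in electronic energy above the complex of the two partners at ωB97M-V/def2-TZVP//B3LYP-D3(BJ)/def2-SVP in the gas phase.

What are the distances and bond orders of C3-C1 and O7-C8 at the transition state? At 35% of the stretch of the path in which the bonds change the electronic energy at B3LYP-D3(BJ)/def2-SVP in the gas phase is 21.6 kcal/mol above the complex of the two partners, with C3-C1 at 2.49 Å (bond order 0.23), O7-C8 at 1.89 Å (0.44).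

What then of C3-C1 and O7-C8? At 75% of that stretch the energy is -10.2 kcal/mol, with C3-C1 at 2.03 Å (bond order 0.70), O7-C8 at 1.41 Å (1.02). At 75% of that stretch the path is not yet at its end: the energy there lies 39.2 kcal/mol above the minimum at the product end of the path. The calculation finds a -49.4 kcal/mol reaction energy in electronic energy between the minima at the two ends of the path at B3LYP-D3(BJ)/def2-SVP in the gas phase. The def2-SVP basis is too small for the bonds of oxidised sulfur. B3LYP-D3(BJ)/def2-SVP puts this step's reaction energy too low: on the same geometries ωB97M-V/def2-TZVP gives -41.3 kcal/mol.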